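The bonds to be made and broken are named by the atom labels of the reaction `C[C:4](=[CH2:1])[CH:3]=[O:6].C1[CH:5]=[CH:9]1>>C[C:4]1=[CH:3][O:6][C@@H:9]2C[C@@H:5]2[CH2:1]1`. The step drawn here, read from left to right, is a hetero-Diels-Alder reaction of a heterodiene with an alkene. The heterodiene `[CH2:1]=[C:4](C)[CH:3]=[O:6]` is methacrolein, an aldehyde whose four reacting atoms run O6, C3, C4, C1: O6 is double-bonded to C3, C3 is singly bonded to C4, and C4 is double-bonded to the methylene end C1. C3 carries one hydrogen, and C4 carries the methyl group. The alkene `[CH:9]1=[CH:5]C1` is cyclopropene, a three-membered ring in which C5 and C9 share the double bond and each carry one hydrogen, while the remaining ring atom is a methylene group. Two bonds form: C1-C5 joins the methylene end of the heterodiene to one alkene carbon, and O6-C9 joins the carbonyl oxygen to the other. No bond breaks. C3-O6 drops to a single bond, C1-C4 drops to a single bond, and C5-C9 drops to a single bond, while C4-C3 rises to a double bond. At the saddle point the reacting atoms form a ring of six atoms, and the transition state is endo. The product `C[C:4]1=[CH:3][O:6][C@@H:9]2C[C@@H:5]2[CH2:1]1` is bicyclic: a new six-membered ring containing O6 shares the C5-C9 bond with the three-membered ring. The new double bond C4-C3 makes O6 an enol ether oxygen, and C5 and C9 are now stereocentres, each bearing one hydrogen. The geometries come from B3LYP-D3(BJ)/def2-SVP; the barriers, electronic energies in the gas phase, count from the separated molecules. At B3LYP-D3(BJ)/def2-SVP this step's barrier is 8.4 kcal/mol, at B3LYP-D3(BJ)/def2-TZVP 11.8 kcal/mol: a move by +3.4 kcal/mol. The 153 steps of its class computed alike show +3.8 kcal/mol in the median for that change, eight of ten between +3.0 kcal/mol and +4.5 kcal/mol: this step lies inside that span. A next step of this class computed alike: its barrier at B3LYP-D3(BJ)/def2-SVP plus the class's median, give or take 0.8 kcal/mol, is what to expect at B3LYP-D3(BJ)/def2-TZVP: it held in eight of ten or more of these steps. Tried on this step: 12.2 kcal/mol expected, 11.8 kcal/mol found at B3LYP-D3(BJ)/def2-TZVP: off by 0.4 kcal/mol, inside the allowance.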